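In `CC[S@@:1](=O)[O:8][CH2:5][C:4]#[C:7]Cc1ccccc1>>CC[S:1](=O)(=[O:8])[C:7](Cc1ccccc1)=[C:4]=[CH2:5]`, the bond to be made is C7-S1 and the bond to be broken is C5-O8. As drawn, from left to right, this step is a [2,3] rearrangement of a propargyl sulfinate to an allenyl sulfone. The reactant, `CC[S@@:1](=O)[O:8][CH2:5][C:4]#[C:7]Cc1ccccc1`, is a sulfinate ester. Its sulfur, S1, is a stereocentre as drawn and bears an ethyl group, an unlabelled doubly bonded oxygen and the singly bonded O8. O8 joins S1 to the methylene carbon C5, and C5 is attached to C4, one end of the alkyne. The other alkyne carbon, C7, carries a benzyl group. Along the chain, three atoms lie between S1 and C7: O8, C5 and C4. At the saddle point, these three and the two end atoms form a ring of five reacting atoms. In the product, `[CH2:5]=[C:4]=[C:7](Cc1ccccc1)[S:1](=O)(=[O:8])CC`, S1 bears C7 as a new carbon substituent and has two doubly bonded oxygens, one of which is O8, and it is no longer a stereocentre. O8-S1 rises to a double bond, and C4-C5 rises to a double bond as well. C7-C4, drawn triple in the reactant, is drawn double in the product, and C4 is the central carbon of an allene. C5 is a terminal methylene end with no oxygen on it, and C7 bears sulfur and the benzyl group. Both barriers are electronic energies in the gas phase, counted from the reactant at its lowest located minimum, on geometries from B3LYP-D3(BJ)/def2-SVP. -5.2 kcal/mol: by so much this step's barrier moves from B3LYP-D3(BJ)/def2-SVP, 29.2 kcal/mol, to ωB97M-V/def2-TZVP, 24.0 kcal/mol. Over 85 steps of the class, computed alike, that change has a median of -4.6 kcal/mol; its middle eight tenths run from -6.4 kcal/mol to +0.5 kcal/mol: this step lies inside that span. Here the allowance outweighs the class's median move, -4.6 kcal/mol; what carries over to a next step computed alike is the barrier at B3LYP-D3(BJ)/def2-SVP plus the class's median, with an allowance of 5.1 kcal/mol, as an estimate of the barrier at ωB97M-V/def2-TZVP: no fewer than eight of ten counted steps lay within the allowance. If nothing is added, this step's barrier at B3LYP-D3(BJ)/def2-SVP is 5.2 kcal/mol off the one at ωB97M-V/def2-TZVP; the class's median added gives a sum of 24.6 kcal/mol, 0.6 kcal/mol away: within the allowance. This step is not among the 85 steps counted.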